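`C[Si](C)(C)[C:4](=[CH2:9])[CH-:1][N+:6]#[C:7]C>>C[Si](C)(C)[C:4]1=[CH:1][N:6]=[C:7](C)[CH2:9]1`

`C[C:7]#[N+:6][CH-:1][C:4](OC(F)(F)F)=[CH2:9]>>C[C:7]1=[N:6][CH:1]=[C:4](OC(F)(F)F)[CH2:9]1`

Taken from left to right as drawn, the one reaction is a 1,5-electrocyclisation of a C-vinyl nitrile ylide and so is the other.

The trimethylsilyl member and the trifluoromethoxy member share one open chain of five atoms on the left-hand side: C9 is double-bonded to C4, C4 is joined to C1, C1 to N6, and N6 is triple-bonded to C7, which carries a methyl group. C1 bears a formal negative charge and N6 a formal positive one. On the right-hand side of each reaction the same five atoms form a neutral five-membered ring containing one nitrogen. The bond that the right-hand side has and the left-hand side lacks is C7-C9, which closes the ring. No connection between two atoms is lost. C4-C9 drops to a single bond, C1-C4 rises to a double bond, and C7-N6, triple on the left, is double on the right. The one group that is changed stands on C4: the trimethylsilyl member has the trimethylsilyl group there, bonded through silicon, and the trifluoromethoxy member has the trifluoromethoxy group, bonded through oxygen. On both sides of each reaction this group sits directly on C4, an atom whose bonds to C1 and C9 change, and C4 is next to C9, one end of the new bond C7-C9.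

Lower means more negative or less positive, and a lower member is named only where the two differ by more than 1.0 kcal/mol; neither the kind of energy nor the medium changes: each number is an electronic reaction energy in the gas phase; the structures of reactants and products were optimised once, at B3LYP-D3(BJ)/def2-SVP, and both levels use them; both reaction energies are defined alike: the difference between the reactant and the product, each at its lowest located minimum, with the left-hand side subtracted.

At B3LYP/def2-SVP the trimethylsilyl member shows a reaction energy of -43.3 kcal/mol, the trifluoromethoxy member one of -37.8 kcal/mol; the trimethylsilyl member's reaction energy is the lower of the two, by 5.5 kcal/mol.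

The trimethylsilyl member has a reaction energy of -42.3 kcal/mol at B3LYP-D3(BJ)/def2-SVP, the trifluoromethoxy member one of -39.0 kcal/mol, so that the trimethylsilyl member lies 3.3 kcal/mol lower.

The difference, the trifluoromethoxy member's reaction energy less the trimethylsilyl member's, is itself a reaction energy: that of a formal exchange, the trifluoromethoxy member's reaction run forwards and the trimethylsilyl member's run backwards.

The step from B3LYP/def2-SVP to B3LYP-D3(BJ)/def2-SVP changes the reaction energy of the trimethylsilyl member by +1.0 kcal/mol and that of the trifluoromethoxy member by -1.2 kcal/mol; with its sign, the difference is +5.5 kcal/mol before and +3.3 kcal/mol after the change, 2.2 kcal/mol apart.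

In this class, where 112 pairs of 98 reactions are counted, one reaction energy shifts by 0.9 kcal/mol and a pair's difference by 0.5 kcal/mol (median sizes); in eight pairs out of ten the difference changes by 1.0 kcal/mol at most; a lower member can be named at B3LYP/def2-SVP in 85 pairs: at B3LYP-D3(BJ)/def2-SVP the same member is lower in 77, the other in none, and the call is too close in 8; that count includes this pair.

Given a further pair from this class, the difference at B3LYP/def2-SVP serves as the estimate at B3LYP-D3(BJ)/def2-SVP, to within 1.0 kcal/mol eight times out of ten; the ranking is kept in 77 of 85 ranked pairs; the 0.5 kcal/mol of a difference compares with 0.9 kcal/mol for a reaction energy on its own: larger, though not double; agreement between the two settings is counted; the accuracy of either level is a separate matter.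

Held against that rule, this pair's difference changes by 2.2 kcal/mol, outside the rule's 1.0 kcal/mol; the ranking is the same both times: the trimethylsilyl member lies lower at B3LYP/def2-SVP and at B3LYP-D3(BJ)/def2-SVP.

How often such an estimate holds was counted on some computed cases of the class; for further cases it may hold less often.

With the geometries unchanged, a better level, ωB97M-V/def2-TZVP, gives reaction energies of -52.1 kcal/mol for the trimethylsilyl member and -48.3 kcal/mol for the trifluoromethoxy member.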